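`Fc1c(F)c(F)c(N=[C:9]=[N:2]c2c(F)c(F)c(F)c(F)c2F)c(F)c1F.[O:5]=[CH:8][OH:6]`

The central carbon C9 of the carbodiimide stands between two nitrogens, N2 and an unlabelled one, with a double bond to each, and each nitrogen carries a pentafluorophenyl group. The two halves of this molecule are alike as drawn. Its partner is formic acid, in which C8 bears a hydrogen as its one substituent beside the acid function, O5 is the carbonyl oxygen, and O6 is the hydroxyl oxygen carrying H6. Written with labels, the step is `Fc1c(F)c(F)c(N=[C:9]=[N:2]c2c(F)c(F)c(F)c(F)c2F)c(F)c1F.[O:5]=[CH:8][OH:6]>>Fc1c(F)c(F)c(/N=[C:9](/[NH:2]c2c(F)c(F)c(F)c(F)c2F)[O:5][CH:8]=[O:6])c(F)c1F`. The step drawn here, read from left to right, is an addition of a carboxylic acid to a carbodiimide over a ring of six, giving the O-acylisourea.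

The left side holds two separate molecules and the right side holds one, which contains every atom of both reactants. Two bonds are new on the product side. C9-O5 forms and joins the two molecules through the oxygen that was the carbonyl oxygen of the acid. N2-H6 forms and gives the nitrogen N2 the hydrogen of the acid. One bond is gone: O6-H6 breaks. Three further bonds differ between the drawn sides. N2-C9 drops to a single bond. O5-C8 drops to a single bond, and O5 now bridges C9 and C8. C8-O6 rises to a double bond, and O6, the hydroxyl oxygen of the acid, is the carbonyl oxygen of the product.

Throughout this class two molecules become one; energies, geometries and harmonic frequencies alike come from B3LYP-D3(BJ)/def2-SVP, gas phase; both reaction energies are taken between the separate, relaxed molecules of the two sides, the reactant side's energy being taken off the product side's; each species counts as an ideal gas at 1 atm, 298.15 K; what is called the entropy term is minus the temperature times the change of entropy: plus where entropy is lost, minus where it is gained. The correction of this step is +15.7 kcal/mol: its reaction energy is -18.4 kcal/mol in electronic energy and -2.7 kcal/mol in free energy. +13.6 kcal/mol is the entropy term by itself: two freely moving molecules have become one, which trades translation and rotation for vibration; zero-point energy and thermal enthalpy make up the other +2.1 kcal/mol of the correction. Class aside, over 30,148 computed steps in which two molecules become one, none larger than 28 non-hydrogen atoms, the middle one of the corrections is +18.1 kcal/mol; four in five stay between +16.0 kcal/mol and +19.8 kcal/mol; so the rule by the count of molecules reads, for a step of no known class: its electronic reaction energy plus 18.1 kcal/mol, with 2.1 kcal/mol as the margin. That count is mostly of cycloadditions, though, and a whole class of any kind can lie outside its margin, often at about 15 kcal/mol. Among 71 counted steps of this class the median correction is +15.3 kcal/mol; +14.6 kcal/mol to +16.4 kcal/mol holds four in five; the step told here stands inside that range. On a further step of the class the estimate of the reaction energy in free energy is its electronic reaction energy plus 15.3 kcal/mol, with a margin of 1.1 kcal/mol, and at least four in five of the counted corrections lie that near the median; a margin here is on the correction alone, not on the reaction energy's own accuracy. This step by the count of molecules: -0.3 kcal/mol, against -2.7 kcal/mol from the calculation, a gap of 2.4 kcal/mol, outside the count's margin of 2.1 kcal/mol. With the class's median instead, -18.4 kcal/mol plus 15.3 kcal/mol makes -3.1 kcal/mol, 0.4 kcal/mol away from the computed -2.7 kcal/mol, inside the class's margin of 1.1 kcal/mol; on this step the class's rule is the closer of the two.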